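From the structures in `c12c(cc(Nc3ccccc3)c[n:8]2)c(N)nc(N)n1.Fc1ccc([CH2:6][Br:2])cc1>>c1cc(F)ccc1[CH2:6][n+:8]1c2nc(N)nc(c2cc(Nc2ccccc2)c1)N.[Br-:2]` the forecaster reasoned that two neutral molecules would become a cation and an anion. In kind, the step is a halide displacement at carbon by a pyridine-type ring nitrogen. The forecaster argued that the transition state would have to pay for this charge separation through internal electrostatics alone. It expected the benzylic carbon to stabilise a cation-like centre. The forecaster reasoned that the two amino groups and the anilino group would push electron density into the rings. N8 should then be quite basic, and the developing positive charge should be well delocalised. The forecaster expected contacts between the two aromatic systems to lower the barrier too. Contacts between the departing bromide and nearby hydrogens should help in the same direction. Charge separation should cost a great deal, and the forecaster concluded that a positive barrier should remain. The forecaster pictured a late transition state of ion-pair character. C6-Br2 should be stretched there, and N8-C6 should be fairly short.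

The drawn structures fix the bonds at stake: N8-C6 forms and C6-Br2 breaks. In the product N8 bears a formal positive charge and Br2 stands alone as bromide. Behind both energies and geometries stands the neural network potential OrbMol v2. Here the zero is the separate molecules, in gas-phase electronic energy, except where stated. How large is the barrier? The computation gives a barrier that comes to 19.3 kcal/mol. The blind guess of 14.0 kcal/mol for the barrier lies 5.3 kcal/mol under the calculated value. The path was traced from one starting conformer.

The breaking bond comes next. The fluorobenzyl bromide enters with C6-Br2 of length 1.96 Å at the start of the path. The saddle point has a C6-Br2 distance of 2.62 Å at the saddle. As to the bond to bromine, the guess of 2.55 Å for C6-Br2 is 0.07 Å shorter than the calculated value.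

The bond orders give a second view of the saddle point. GFN2-xTB yielded the Wiberg bond orders and the charges. The two changing bonds carry a bond order of 0.39 for N8-C6 at the saddle and a bond order of 0.39 for C6-Br2. The three reacting atoms appear with N8-C6-Br2 at 166° in the transition structure. Across the two reacting molecules, the substrate has given up charge at the saddle point, and the fluorobenzyl bromide has taken up charge at the transition state.

The new bond remains. The product shows N8-C6 measuring 1.50 Å at the end of the path, and the optimised saddle point shows N8-C6 of length 1.95 Å at the saddle. The forecast of 2.05 Å for N8-C6 is 0.10 Å longer than the calculated value. The potential approximates ωB97M-V/def2-TZVPD.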